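`CC(C)(C)O[C:7]1=[CH:8][C:2](=O)[C@@H:5]1C#N`

How do the bonds C2-C5, C2-C8, C7-C5 and C8-C7 change in `CC(C)(C)O[C:7]1=[CH:8][C:2](=O)[C@@H:5]1C#N>>CC(C)(C)O/[C:7]([CH:8]=[C:2]=O)=[CH:5]/C#N`, and where does the barrier of this step stand among the steps of its class?

As drawn, from left to right, this step is an electrocyclic ring opening of a cyclobutenone to a vinylketene.

C2-C5 breaks, and this opens the reactant's four-membered ring of C2, C5, C7 and C8. In that ring, C2 is the carbonyl carbon, bonded to C8 and C5. C5 is a stereocentre that bears one hydrogen and the cyano group, and it is bonded to C2 and C7. C7 bears the tert-butoxy group through its oxygen and is joined to C8 by a double bond, and C8 bears one hydrogen. In the open chain of the product, C7-C5 rises to a double bond, C8-C7 drops to a single bond, and C2-C8 rises to a double bond. C2 now has two double bonds, one to its oxygen and one to C8, which completes the ketene end. C5 now bears the cyano group on a carbon-carbon double bond to C7, the carbon with the tert-butoxy group.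

On geometries from B3LYP-D3(BJ)/def2-SVP throughout: electronic energies in the gas phase, with barriers from the minimum at the reactant end of the path. From M06-2X/def2-TZVP to ωB97M-V/def2-TZVP this step's barrier goes from 22.4 kcal/mol to 22.8 kcal/mol: by +0.4 kcal/mol. Among the 96 steps of its class computed alike the median move is +0.9 kcal/mol; between +0.6 kcal/mol and +1.5 kcal/mol lie eight of ten: this step lies under the lower end of that span. Take the barrier at M06-2X/def2-TZVP of a next step computed alike and add the median of its class; the barrier at ωB97M-V/def2-TZVP should lie within 0.6 kcal/mol of that: it held in eight of ten or more of these steps. On this step itself the barrier at M06-2X/def2-TZVP lies 0.4 kcal/mol from the one at ωB97M-V/def2-TZVP; the median added brings it to 23.3 kcal/mol, 0.5 kcal/mol away: within the allowance; on this step the median added makes the miss larger, not smaller; the allowance is the greater distance from the median to an end of the span, so a step past the end nearer the median may still lie within it. The 96 steps counted include this step.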